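The reaction is `C/[C:1](O)=[C:9](/N)[CH:7](C)[OH:6]>>C[C:1](O)([OH:6])/[C:9](N)=[CH:7]/C`: a hydroxyl group changes its carbon within one molecule. How high is the barrier, and which of the two carbon-oxygen bonds, C7-O6 or C1-O6, is further along at the transition state? The level is B3LYP-D3/TZVP in the gas phase and the energies are given in electronic energy, unless something else is named; a barrier is counted from the reactant as the data set optimised it on its own. The RGD1 data set gives the energies, at B3LYP-D3/TZVP; ours, on the set's geometries, are the bond orders and charges, at B3LYP-D3(BJ)/def2-SVP; the set assigned the saddle point to this reaction with a trained classifier, and it reports no path followed from it at a DFT level.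

The solution begins with the drawn structures. In the reactant `C/[C:1](O)=[C:9](/N)[CH:7](C)[OH:6]`, O6 is the oxygen of a hydroxyl group on C7, a carbon that also bears a methyl group and a hydrogen. C7 is bonded to C9, which carries the amino group, and C9 is joined by a double bond to C1, which carries a methyl group and a hydroxyl group of its own. In the product `C/[CH:7]=[C:9](\N)[C:1](C)(O)[OH:6]`, O6 sits on C1, which now bears two hydroxyl groups, and the double bond lies between C9 and C7. Four bonds therefore change. C7-O6 breaks and C1-O6 forms. C9-C1 drops to a single bond, and C7-C9 rises to a double bond. The atoms C1, C9, C7 and O6 make up a ring of four atoms at the saddle point, with O6 facing both terminal carbons of the three-carbon unit.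

The questions to settle are the cost of this arrangement and the two distances from O6. The forecaster reasoned that a shift of a saturated group over an allylic unit through a four-membered ring is intrinsically costly. It reasoned that positive charge would build on the carbon framework as O6 detaches from C7, and that the hydroxyl group on C1 would stabilise that charge. The forecaster judged that the amino group on the central carbon would help to a lesser degree than a donor at a terminus would. The barrier was expected to stay large all the same. The forecaster pictured two long carbon-oxygen distances of almost equal size. It expected the forming one to be slightly the shorter, because it thought C1 to be the better carrier of positive charge.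

For the height of the saddle point the calculation gives a barrier of 47.3 kcal/mol in electronic energy at B3LYP-D3/TZVP in the gas phase (above the reactant as the data set optimised it on its own). On the barrier: the blind forecast of 41.0 kcal/mol for the barrier in electronic energy at B3LYP-D3/TZVP in the gas phase (above the reactant as the data set optimised it on its own) came out 6.3 kcal/mol too low. The balance between the two sides comes out as a reaction energy of -7.8 kcal/mol in electronic energy at B3LYP-D3/TZVP in the gas phase (between the molecules of the two sides, each as the data set optimised it on its own). For the back reaction the calculation gives a reverse barrier of 55.1 kcal/mol in electronic energy at B3LYP-D3/TZVP in the gas phase (above the product as the data set optimised it on its own).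

Next come the distances from O6 to the two carbons. The calculated saddle point shows 2.42 Å for C1-O6 and 2.33 Å for C7-O6 at the transition state. On the forming bond: the forecast of 1.98 Å for C1-O6 came out 0.44 Å too short. On the breaking bond: the forecast of 2.03 Å for C7-O6 came out 0.30 Å too short. The guess that the forming bond, C1-O6, would be the shorter of the two did not hold.

A distance alone does not say how far a bond has changed, so bond orders are needed: by bond order is meant the Wiberg bond order in the IAO basis, by charge the IAO charge, at B3LYP-D3(BJ)/def2-SVP on the data set's geometries. The calculation gives a bond order of 0.24 for C1-O6 at the transition state and a bond order of 0.29 for C7-O6. On how far each has come: C1-O6 has made 24% of its change in bond order, and C7-O6 has made 70% of its change in bond order. The carbon skeleton shows a bond order of 1.25 for C9-C1 and a bond order of 1.53 for C7-C9. For the three atoms of the shift the calculation gives a charge of -0.84 e on O6, a charge of 0.37 e on C1 and a charge of 0.00 e on C7.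

Answer: a barrier of 47.3 kcal/mol in electronic energy at B3LYP-D3/TZVP in the gas phase (above the reactant as the data set optimised it on its own); C7-O6 further along than C1-O6 at the transition state.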